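Which bonds change in `Cl[C:4]([CH2:9][CH2:8][CH:2]=[CH2:3])=[CH2:5]>>Cl[C:4](=[CH2:9])[CH2:5][CH2:3][CH:2]=[CH2:8]`, between which atoms, and how high is the barrier of the step?

Chlorine sits on C4, an alkene carbon that carries the methylene C9 and is double-bonded to the terminal methylene C5. Along the chain from C4 stand the two methylene carbons C9 and C8, joined by the single bond C8-C9; beyond them C2, which bears one hydrogen, is double-bonded to the terminal methylene C3.

The step drawn here, read from left to right, is a Cope rearrangement.

The reactant is an open chain of six carbons, in the sequence C5, C4, C9, C8, C2, C3, with a double bond at each end and chlorine as its one substituent. All six chain carbons take part in the bonds that change. C3-C5 forms and joins the two chain ends, each of which bears two hydrogens. C8-C9, the central single bond of the chain, breaks. C2-C8 rises to a double bond, and so does C9-C4. C3-C2 drops to a single bond, and so does C4-C5. At the saddle point the reacting atoms form a ring of six atoms, in a boat shape. Chlorine stays on C4 throughout.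

What is new in the product is the order of the chain: C5 and C3 now stand at its middle, joined by the new bond, and C9 and C8 are its terminal methylene ends. Its plain structure, `C=CCCC(=C)Cl`, is that of the reactant, `C=CCCC(=C)Cl`; the labels alone tell the two apart.

Gas phase, electronic energies, barriers from the reactant at its lowest located minimum; the geometries come from B3LYP-D3(BJ)/def2-SVP.

The barrier of this step: 41.3 kcal/mol at B3LYP/def2-SVP; 38.2 kcal/mol at B3LYP-D3(BJ)/def2-SVP; the move, -3.1 kcal/mol.

For that change the class's median is -2.6 kcal/mol over 506 steps computed alike; eight of ten lie between -5.0 kcal/mol and -1.6 kcal/mol; this step lies inside that span.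

What to allow for on a next step of this class computed alike: 2.4 kcal/mol around the barrier at B3LYP/def2-SVP with the class's median added, as in eight of ten or more of these steps.

Tried on this step: 38.7 kcal/mol expected, 38.2 kcal/mol found at B3LYP-D3(BJ)/def2-SVP: off by 0.5 kcal/mol, inside the allowance.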